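`CC(C)(C)[C@@H:5]1[CH:9]=[CH:6][CH2:7][S:1]1(=O)=O`

A tert-butyl group and one hydrogen sit on C5, which is bonded to the sulfonyl sulfur S1, and C7, the other carbon on S1, carries two hydrogens. The step as drawn is `CC(C)(C)[C@@H:5]1[CH:9]=[CH:6][CH2:7][S:1]1(=O)=O>>CC(C)(C)/[CH:5]=[CH:9]\[CH:6]=[CH2:7].O=[S:1]=O`. As drawn, from left to right, this step is a cheletropic loss of sulfur dioxide from a 3-sulfolene to a diene. The starting molecule is a five-membered ring of one sulfur and four carbons. S1 bears two oxygens, each drawn with a double bond. C5 is a stereocentre as drawn, and the one double bond of the ring lies between C9 and C6. Two separate molecules stand on the product side. One is an open-chain diene whose four chain carbons run C5, C9, C6, C7. The other is sulfur dioxide, made up of S1 and its two oxygens. C5-S1 breaks and C7-S1 breaks, and these are the two bonds that are gone. The new double bonds lie in the chain: C5-C9 rises to a double bond and C6-C7 rises to a double bond, while C9-C6 drops to a single bond. In the diene, C5 is a doubly bonded carbon and its stereocentre is gone. The C5-C9 double bond is drawn cis, with the tert-butyl group and C6 on the same side. C7 is a methylene end. The energies are electronic, in the gas phase; the geometries come from B3LYP-D3(BJ)/def2-SVP and stay the same at both levels; a reaction energy is the difference between the separate, relaxed molecules of the two sides. This step's reaction energy is 12.7 kcal/mol at B3LYP-D3(BJ)/def2-SVP and 14.8 kcal/mol at B3LYP-D3(BJ)/def2-TZVP, a shift of +2.1 kcal/mol. In this class, with 493 steps counted, shifts run from +2.3 kcal/mol to +5.6 kcal/mol in eight cases of ten, with a median of +4.1 kcal/mol; among those counted, this step lies under that span. With a further step of this class in hand, the class's rule gives that step's reaction energy at B3LYP-D3(BJ)/def2-TZVP as the one at B3LYP-D3(BJ)/def2-SVP plus 4.1 kcal/mol, with a margin of 1.8 kcal/mol, as far as that span reaches from the median; the margin is on the shift between the two levels alone, not on how accurate either level is. Worked on this step, 12.7 kcal/mol plus 4.1 kcal/mol makes 16.8 kcal/mol, where B3LYP-D3(BJ)/def2-TZVP gives 14.8 kcal/mol; the two values lie 2.0 kcal/mol apart, outside the margin.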